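Exam question: follow the step `C1CC1[N+:5](=[CH2:4])[O-:9].C/[CH:8]=[N:1]/C>>C[C@@H:8]1[CH2:4][N:5](C2CC2)[O:9][N:1]1C` from the reactant end of its path to the product end, and state where the transition state lies, how high the barrier is and in what order the two new bonds change.

In `C1CC1[N+:5](=[CH2:4])[O-:9]`, N5 carries the cyclopropyl group and O9, and a double bond joins it to C4. N5 bears the formal positive charge and O9 the formal negative one, while C4 is a methylene end with two hydrogens and no further group. In `C/[CH:8]=[N:1]/C`, a double bond joins C8 to N1; C8 carries a methyl group and a hydrogen, and N1 carries a methyl group.

As drawn, from left to right, this step is a 1,3-dipolar cycloaddition of a nitrone to an imine. This way round is computed here as a rival to the other one; whether partners of these two kinds take it in an experiment is not said here.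

The product is `C[C@@H:8]1[CH2:4][N:5](C2CC2)[O:9][N:1]1C`. Reading its connections, C4 is now bonded to C8 and O9 to N1, so a ring closes through C8, C4, N5, O9 and N1. Two bonds form, C4-C8 and O9-N1. In the same step C4-N5 drops to a single bond, and C8-N1 drops to a single bond. In the computed transition state the reacting atoms form a ring of five atoms, and it is endo: the methyl group on C8, the imine's carbon, points to the side of the dipole's middle atom, N5.

For the bonds, the charges are IAO charges and the bond orders are of Wiberg's kind, in the IAO basis. For the energies, the level is B3LYP-D3(BJ)/def2-SVP in the gas phase and the energies are given in electronic energy, unless something else is named; a barrier is counted from the complex of the two partners.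

The pairs of atoms to look at are C4 with C8 and O9 with N1. At 3% of the stretch of the path in which the bonds change the electronic energy at B3LYP-D3(BJ)/def2-SVP in the gas phase is 7.7 kcal/mol above the complex of the two partners, with C4-C8 at 2.58 Å (bond order 0.07), O9-N1 at 2.54 Å (0.04).

Where on the path does the transition state lie? The transition state lies at 51% of the stretch of the path in which the bonds change.

How high is it? The climb comes out as a 23.4 kcal/mol barrier in electronic energy above the complex of the two partners at B3LYP-D3(BJ)/def2-SVP in the gas phase. Beside it stands a 28.0 kcal/mol barrier in electronic energy above the complex of the two partners at ωB97M-V/def2-TZVP//B3LYP-D3(BJ)/def2-SVP in the gas phase.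

Which of the two new bonds has come further at that saddle point? At the transition state, O9-N1 is less advanced than C4-C8.

How far have they come between them? The two forming bonds have made 47% of their change in bond order at the transition state, on average: by that measure (under 40% early, over 60% late) it is central; where it lies on the way, in per cent of the stretch, is another measure.

Do C4-C8 and O9-N1 change together or one after the other? Along the path C4-C8 changes before O9-N1. In detail, C4-C8 reaches half of its change at 46% of the stretch of the path in which the bonds change, and O9-N1 reaches half of its change at 64% of that stretch. The path has a single stage.

Beyond the saddle point, the pairs C4 with C8 and O9 with N1 are the ones to read again. At 99% of the stretch of the path in which the bonds change the electronic energy at B3LYP-D3(BJ)/def2-SVP in the gas phase is 14.6 kcal/mol above the complex of the two partners, with C4-C8 at 1.56 Å (bond order 0.94), O9-N1 at 1.60 Å (0.81). The point at 99% of that stretch is not the path's end: its energy stands 2.0 kcal/mol above the minimum at the product end of the path. The calculation finds a reaction energy in electronic energy between the minima at the two ends of the path at B3LYP-D3(BJ)/def2-SVP in the gas phase that comes to 12.6 kcal/mol.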